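A: The forecaster had the drawn structures, the bonds that change, the method and the medium. It had no energy, no length and no bond order from the calculation.

B: Then let us read the structures ourselves. What is the reactant?

A: It is `C[C:7](=O)/[C:5](C)=[CH:3]\[C:6](N)=O`, an alkene. C5 carries a methyl group and the acetyl carbon C7. C3 carries a hydrogen and the amide carbon C6. The products are `C[C:7](=O)[C:6](N)=O` and `C[C:5]#[CH:3]`.

B: So which bonds have to change?

A: C6-C7 forms. C6-C3 breaks, and C7-C5 breaks. The double bond C5-C3 is drawn as a triple bond in the alkyne product. The reacting atoms C3, C5, C7 and C6 make a ring of four atoms at the saddle point.

B: How did the forecaster get from there to a barrier?

A: The forecaster reasoned that a four-centre exchange of sigma bonds is electronically unfavourable. It expected the products to lie above the reactant, and it expected the barrier to stand high above that difference.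

B: And the lengths?

A: The forecaster thought that the acetyl carbon is the more electrophilic of the two carbonyl carbons. It expected C6 to bind to C7 while C7-C5 stretches. At the saddle point it expected C6-C7 to be partly formed and C7-C5 to be clearly elongated.

B: What look did it give the transition state?

A: The forecaster argued that an energetically costly reaction should have a transition state close to the products. It guessed late.

The saddle point and the energies are the RGD1 data set's: electronic energies at B3LYP-D3/TZVP in the gas phase, each side as the set optimised it, each molecule on its own. The set assigned the saddle point to this reaction with a trained classifier and reports no path followed from it at a DFT level. Bond orders (Wiberg, IAO basis) and IAO charges are ours, at B3LYP-D3(BJ)/def2-SVP on the set's geometries.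

B: Geometry before energy, please. What does the new bond look like?

A: The optimised saddle point has C6-C7 measuring 1.88 Å at the transition state. On that distance, the forecast of 1.95 Å for C6-C7 is 0.07 Å longer than the calculated value and counts as a hit.

B: Now the bond from the acetyl carbon to the alkene.

A: In the same structure one finds C7-C5 measuring 1.65 Å. The forecast of 2.10 Å for C7-C5 is 0.45 Å longer than the calculated value.

B: And the other breaking bond, beside that one?

A: Set side by side, C6-C3 at the transition state, 2.20 Å, is longer than C7-C5, 1.65 Å. The bond orders give the companion statement: the bond order of C6-C3 at the transition state, 0.22, is smaller than that of C7-C5, 0.67.

B: What does C5-C3 show?

A: The analysis has C5-C3 with a bond order of 2.11 at the transition state.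

B: How high is the saddle point?

A: The climb comes out as a 95.5 kcal/mol barrier above the reactant. For this height, the blind forecast of 108.0 kcal/mol for the barrier lies 12.5 kcal/mol over the calculated value.

B: What about the two sides against each other, and the way back?

A: Between reactant and products stands a 36.2 kcal/mol reaction energy. The back reaction has a reverse barrier of 59.3 kcal/mol above the separate products.

B: How far has each bond come at the saddle point?

A: Bond by bond: C6-C7 has made 56% of its change in bond order at the transition state, and C6-C3 has made 78% of its change in bond order. For the third, C7-C5 has made 30% of its change in bond order.

B: And the average, with a measure of evenness?

A: The three forming and breaking bonds have made 55% of their change in bond order on average. The same analysis yields a synchronicity of 0.78 at the transition state.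

B: That brings us to the position of the transition state.

A: The blind forecast that the transition state would be late does not hold: this is a central transition state.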